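`CC(=O)O[C:3]1=[CH:4][C@:2](C)([C:7](C)=O)[CH:9]=[CH:6]1`

The bond to be made is C7-C9 and the bond to be broken is C7-C2, and you can read both off the reaction as drawn: `CC(=O)O[C:3]1=[CH:4][C@:2](C)([C:7](C)=O)[CH:9]=[CH:6]1>>CC(=O)O[C:3]1=[CH:6][C@@H:9]([C:7](C)=O)[C:2](C)=[CH:4]1`. As drawn, from left to right, this step is a [1,5]-sigmatropic shift of an acyl group around a cyclopentadiene ring.

What do you have on the left? A ring of five carbon atoms, in the order C3, C4, C2, C9, C6. Its double bonds lie between C3 and C4 and between C9 and C6, and C2 is the one saturated ring carbon. Look at what C2 carries: a methyl group and an acetyl group, the acetyl group attached through its carbonyl carbon, C7. Besides C2, the atom C7 holds a methyl group and the carbonyl oxygen. C3 carries an acetoxy group, and C4, C9 and C6 carry one hydrogen each. C2 is the stereocentre as drawn.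

And on the right? The same five ring carbons, now with double bonds between C3 and C6 and between C2 and C4. The saturated ring carbon is now C9, which holds its hydrogen and the acetyl group, and C9 is the stereocentre of this structure. C2 keeps its methyl group and is now a doubly bonded ring carbon.

What has to happen, then? C7 changes partners: C7-C2 breaks and C7-C9 forms, in the same step. C2 and C9 are neighbours in the ring in both structures, so the acetyl group passes from one ring carbon to the next, from a carbon with a methyl group to a carbon with a hydrogen.

What do the ring bonds do meanwhile? Four of them change order. C2-C4 rises to a double bond, and C6-C3 rises to a double bond. C9-C6 drops to a single bond, and C3-C4 drops to a single bond.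

And where is the acetoxy group in all this? It stays on C3, which is two ring bonds away from C2 by way of C4, and two ring bonds away from C9 by way of C6. The methyl group stays on C2, and the hydrogen stays on C9.

Counted from the minimum at the reactant end of the path, the energies are electronic, at B3LYP-D3(BJ)/def2-SVP in the gas phase; how far a bond has come is measured by the share made of its change in Wiberg bond order from end to end of the path. The step has a barrier of 22.6 kcal/mol and a reaction energy of -2.2 kcal/mol. The saddle point in numbers: C7-C9 1.97 Å (bond order 0.39) and C7-C2 1.99 Å (bond order 0.37). 50%: so far, on the mean, the two forming and breaking bonds have come at the saddle point; over 97 steps of the class, computed alike, the median is 50%, and the middle eight tenths run from 48% to 52%: this step lies inside that span. Cut in two at their median reaction energy, -1.7 kcal/mol, these steps stand so: the half with the lower reaction energies has its saddle points at a median of 49%, the other half at 50%: within a point of each other: in this class the two halves do not part; this step is of the half with the lower reaction energies. Its class beside two others computed alike, in the order of their median reaction energies; each gives that median and the median of how far the bonds have come at the saddle points: 168 steps of the kind a 1,3-dipolar cycloaddition of a nitrile ylide to an alkene: -61.8 kcal/mol, 23%; 162 steps of the kind a [3,3]-sigmatropic rearrangement of an allylic cyanate or thiocyanate to an isocyanate or isothiocyanate: -29.8 kcal/mol, 38%; this step's own class, 97 steps: -1.7 kcal/mol, 50%. A next step of this step's class has 2 points to allow for around the class's median: eight of ten or more of its steps keep within that. At the more reliable ωB97M-V/def2-TZVP the median reaction energy for the 1,3-dipolar cycloaddition of a nitrile ylide to an alkene would be about -70 kcal/mol in place of -61.8 kcal/mol.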